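The bonds to be made and broken in `[CH:3]#[N+:2][NH-:6].CCO[C:1](C)=[CH2:5]>>CCO[C@@:1]1(C)[CH:3]=[N:2][NH:6][CH2:5]1` carry these labels: C3-C1 and N6-C5 form, C3-N2 drops to a double bond, and C1-C5 drops to a single bond. As drawn, from left to right, this step is a 1,3-dipolar cycloaddition of a nitrile imine to an alkene.

The nitrile imine `[CH:3]#[N+:2][NH-:6]` is a chain of three heavy atoms. C3 is its carbon end: it bears one hydrogen and is triply bonded to N2. N2, the middle atom, carries a positive formal charge and is bonded to N6, the nitrogen end, which bears one hydrogen and a negative formal charge. The alkene `CCO[C:1](C)=[CH2:5]` has its double bond between C1 and C5. C5 is a methylene end with two hydrogens and no other substituent. C1 bears a methyl group and an ethoxy group, whose oxygen is bonded directly to C1.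

The drawing fixes which ends pair up: C3, the carbon end of the nitrile imine, attaches to C1, the substituted carbon of the alkene, and N6 attaches to the methylene end C5. Every pair of atoms bonded in the reactants stays bonded in the product, so no bond is lost outright as drawn. The two formal charges of the nitrile imine have no counterpart in the product, which is drawn neutral at every atom.

What is new in the product `CCO[C@@:1]1(C)[CH:3]=[N:2][NH:6][CH2:5]1` is a five-membered ring of C1, C3, N2, N6 and C5, with its two nitrogens adjacent. C1 now bears the methyl group, the ethoxy group and two ring carbons, and the drawing gives this centre one defined configuration.

Both barriers count from the separated molecules, at B3LYP-D3(BJ)/def2-SVP in the gas phase, with geometries and harmonic frequencies of that level; in this class two molecules meet at the saddle point. Vibrations keep half a quantum each even at absolute zero: the zero-point energy; its change on the way to the saddle point goes into the barrier. A correction of +1.5 kcal/mol leads from 11.6 kcal/mol in electronic energy to 13.1 kcal/mol with zero-point energy. 176 reactions of the class are counted: their median correction is +1.4 kcal/mol, and four of five run from +0.8 kcal/mol to +1.6 kcal/mol. A margin of 0.6 kcal/mol around the electronic barrier plus 1.4 kcal/mol took in at least four in five of these reactions: keep it for a further reaction. For this reaction the sum is 13.0 kcal/mol, the computed barrier 13.1 kcal/mol: a gap of 0.1 kcal/mol, inside the margin.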